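In the reaction `[H]/[N:7]=[CH:3]/C=C.[NH2:5][CH:8]=[CH2:6]>>[H]/[N:5]=[CH:8]/[CH2:6][CH:3](C=C)[NH2:7]`, how far apart do the barriers of this step lie between two levels of theory, where does the step stand in its class, and what is to be allowed for on a next step of that class? One partner, `[H]/[N:7]=[CH:3]/C=C`, is an imine: its nitrogen N7 bears one hydrogen, and its carbon C3 bears one hydrogen and a vinyl group. The other, `[CH2:6]=[CH:8][NH2:5]`, is a primary enamine: C8 bears one hydrogen and the amino nitrogen N5, whose two hydrogens include H5, and beside C8 stands the terminal methylene carbon C6. In this step a carbon-carbon bond forms, a hydrogen-nitrogen bond forms, a hydrogen-nitrogen bond breaks, a carbon-nitrogen single bond becomes a double bond, a carbon-carbon double bond becomes a single bond and a carbon-nitrogen double bond becomes a single bond; the steps of its class, steps that start from two molecules, taken from a public data set and computed anew, all share this pattern of bonds between the same elements. The sorting looks at the changing bonds and at which of them share an atom, at nothing beyond in the molecules; the members hold up to 10 non-hydrogen atoms. The terminal carbon of the enamine bonds to the imine carbon: C6-C3 forms. N5-H5 breaks and H5-N7 forms, with H5 going from the amino nitrogen to the imine nitrogen. C8-C6 drops to a single bond, N5-C8 rises to a double bond and C3-N7 drops to a single bond. At the saddle point the reacting atoms C3, C6, C8, N5, H5 and N7 form a ring of six atoms. New in the product is the bond C6-C3: C3 now bears an amino group beside its vinyl group, C6 is a methylene link, and C8 is an imine carbon whose nitrogen N5 bears one hydrogen. On geometries from B3LYP-D3(BJ)/def2-SVP throughout: electronic energies in the gas phase, with barriers from the separated molecules. This step's barrier is 23.2 kcal/mol at M06-2X/def2-TZVP and 24.7 kcal/mol at ωB97M-V/def2-TZVP: it moves by +1.5 kcal/mol. In its class, 34 steps computed alike, the same change comes to +1.0 kcal/mol in the median and to between 0.0 kcal/mol and +1.7 kcal/mol in eight of ten: this step lies inside that span. To estimate the barrier at ωB97M-V/def2-TZVP of a next step computed alike, take its barrier at M06-2X/def2-TZVP, add the median of the class and keep 1.0 kcal/mol as allowance; eight of ten or more of the counted steps lay inside. With nothing added this step's barriers at M06-2X/def2-TZVP and at ωB97M-V/def2-TZVP lie 1.5 kcal/mol apart; adding the median gives 24.2 kcal/mol and leaves 0.5 kcal/mol: within the allowance. This step is itself among the 34 steps counted.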